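Here is today's case, and I want you to read it with me: `O=C[C:8]#[N+:9][S-:4].C[C:1](C)=[CH:2]CC#N>>C[C:1]1(C)[S:4][N:9]=[C:8](C=O)[C@@H:2]1CC#N`. What strikes somebody who sees only these structures? The forecaster thought that the formyl group should make C8 an electrophilic carbon.

As drawn, from left to right, this step is a 1,3-dipolar cycloaddition of a nitrile sulfide to an alkene. Partner A is `O=C[C:8]#[N+:9][S-:4]`, which bears S4, C8 and N9, and partner B is `C[C:1](C)=[CH:2]CC#N`, which bears C1 and C2. You can read the rest off the drawing. C1 carries two methyl groups. C2 carries one hydrogen and a cyanomethyl chain. In the product, C8-C2 and S4-C1 are new bonds. The product holds a ring of five atoms.

So what should you picture at the saddle point? The forecaster reasoned that S4 would be the electron-rich terminus, and that C1 would be the electron-rich end of the alkene, though it was probably mistaken about C1, whose methyl groups push the π electrons towards C2. It reasoned that these two ends, S4 and C1, should bond later than C8 and C2. It argued that carbon-sulfur bonds would run long by nature. The forecaster expected C8-C2 to be considerably advanced at the saddle point, and S4-C1 to remain a long contact.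

Where on the path should that saddle point stand? The forecaster judged nitrile sulfides to be reactive, high-energy dipoles. It reasoned that closing a ring with two new bonds should release a great deal of energy. The forecaster concluded that the transition state should be early.

And the barrier? The forecaster argued that the formyl group should lower the acceptor orbital of partner A, and that the methyl groups should raise the donor orbital of partner B. It pictured a matched pairing that would keep the barrier in check.

Now turn to the calculation. How high is the climb? The level is ωB97M-V/def2-TZVP//B3LYP-D3(BJ)/def2-SVP in the gas phase and the energies are given in free energy (low modes after Grimme, 1 M), unless something else is named; a barrier is counted from the complex of the two partners. The calculation gives a barrier in free energy (low modes after Grimme, 1 M) above the complex of the two partners at ωB97M-V/def2-TZVP//B3LYP-D3(BJ)/def2-SVP in the gas phase that comes to 16.5 kcal/mol. The blind forecast of 19.0 kcal/mol for the barrier in free energy (low modes after Grimme, 1 M) above the complex of the two partners at ωB97M-V/def2-TZVP//B3LYP-D3(BJ)/def2-SVP in the gas phase was 2.5 kcal/mol too high.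

Where does the path lead from there? It runs on to a reaction energy in free energy (low modes after Grimme, 1 M) between the minima at the two ends of the path at ωB97M-V/def2-TZVP//B3LYP-D3(BJ)/def2-SVP in the gas phase that comes to -43.0 kcal/mol. The path has a single stage, and its saddle point carries a single imaginary frequency of 315i cm-1. What moves in that mode? Of the stretching of the two forming bonds in the imaginary mode, C8-C2 makes up 81%.

Which pair of frontier orbitals lies closer in energy? The gap from the HOMO of partner A to the LUMO of partner B at B3LYP-D3(BJ)/def2-SVP, 6.7 eV, is larger than the gap from the HOMO of partner B to the LUMO of partner A at B3LYP-D3(BJ)/def2-SVP, 3.9 eV.

Now look at the geometry, beginning with the carbon-carbon contact. The optimised structure has a C8-C2 distance of 2.19 Å at the transition state. The forecast of 2.20 Å for C8-C2 was 0.01 Å too long, which counts as a hit. The path then arrives at a C8-C2 distance of 1.52 Å at the product end of the path.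

And the sulfur contact? Here the saddle point shows an S4-C1 distance of 3.04 Å at the transition state. The forecast of 2.60 Å for S4-C1 was 0.44 Å too short. Once the ring is closed, the structure has an S4-C1 distance of 1.89 Å at the product end of the path.

Lengths are one scale, and you can use a second. By bond order is meant the Wiberg bond order in the IAO basis, by charge the IAO charge, at B3LYP-D3(BJ)/def2-SVP. How much charge has crossed between the partners? Partner B has given up 0.09 e of charge at the transition state, and partner A has taken up 0.09 e of charge at the transition state.

What about the bonds themselves? The saddle point has a bond order of 0.28 for C8-C2 at the transition state, next to a bond order of 0.17 for S4-C1. In the old skeleton of the partners you find a bond order of 2.07 for C8-N9 and a bond order of 1.60 for C2-C1.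

How far has each new bond come? C8-C2 stands at 29% of its change in bond order, and S4-C1 stands at 18% of its change in bond order. The two forming bonds have made 23% of their change in bond order on average. Finally, the position of the saddle point on the path: the blind forecast that the transition state would be early holds: the saddle point is early.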